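In `C=C/[CH:2]=[N+:8](/C)[O-:4]` the carbon C2 carries a vinyl group and one hydrogen and is doubly bonded to N8, which bears a methyl group and the oxygen O4; N8 has the formal positive charge and O4 the formal negative one. In `FC(F)(F)[N:3]=[CH2:5]` the nitrogen N3 carries a trifluoromethyl group and is doubly bonded to C5, a methylene end. The step as drawn is `C=C/[CH:2]=[N+:8](/C)[O-:4].FC(F)(F)[N:3]=[CH2:5]>>C=C[C@H:2]1[N:8](C)[O:4][N:3](C(F)(F)F)[CH2:5]1`. As drawn, from left to right, this step is a 1,3-dipolar cycloaddition of a nitrone to an imine. This way round is one of two ways in which these two partners could add; calculation alone does not settle which way such partners take in an experiment. Two bonds form: C2-C5 links the vinyl-bearing carbon of the nitrone to the methylene end of the imine, and O4-N3 links the nitrone oxygen to the imine nitrogen. C2-N8 drops to a single bond, and C5-N3 drops to a single bond. The product `C=C[C@@H:2]1[CH2:5][N:3](C(F)(F)F)[O:4][N:8]1C` contains a new five-membered ring in which O4 stands between N8 and N3; C2 is a stereocentre bearing the vinyl group, and both formal charges are gone. The transition state of this step is the exo one. The geometries come from B3LYP-D3(BJ)/def2-SVP; the barriers, electronic energies in the gas phase, count from the separated molecules. 14.4 kcal/mol at B3LYP-D3(BJ)/def2-SVP, 19.2 kcal/mol at ωB97M-V/def2-TZVP: this step's barrier moves by +4.8 kcal/mol between the two. The median move among 65 steps of its class computed alike is +3.3 kcal/mol; eight of ten are found in the span from +2.1 kcal/mol to +4.5 kcal/mol: this step lies over the upper end of that span. Take the barrier at B3LYP-D3(BJ)/def2-SVP of a next step computed alike and add the median of its class; the barrier at ωB97M-V/def2-TZVP should lie within 1.2 kcal/mol of that: of the steps counted, eight of ten or more bear that out. With no median added, this step's two barriers, 14.4 kcal/mol and 19.2 kcal/mol, are 4.8 kcal/mol apart; adding the median gives 17.7 kcal/mol and leaves 1.5 kcal/mol: outside the allowance. This step is not among the 65 steps counted.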